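`CC(=O)[CH:3]=[N+:2]=[N-:4].C[C:5](C)=[CH2:6]>>CC(=O)[C@H:3]1[N:2]=[N:4][CH2:6][C:5]1(C)C`

`C[CH:3]=[N+:2]=[N-:4].C[C:5](C)=[CH2:6]>>C[C@@H:3]1[N:2]=[N:4][CH2:6][C:5]1(C)C`

As drawn, from left to right, either reaction is a 1,3-dipolar cycloaddition of a diazo compound to an alkene.

The acetyl member and the methyl member use the same alkene, isobutene, and the same diazo unit, and they join up the same way. In the alkene, C5 carries two methyl groups and is double-bonded to C6, the methylene end. In the diazo unit, C3 is double-bonded to N2, which carries a formal positive charge, and N2 is joined to N4, which carries a formal negative charge. Two bonds form: C3-C5 and N4-C6. C3-N2 drops to a single bond, and so does C5-C6. N2 and N4 are drawn doubly bonded on both sides of the arrow, and neither carries a formal charge in the product. All the atoms of both partners end up in the product.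

The one change is the group on C3, which also carries a hydrogen. In the acetyl member the diazo compound is diazoacetone, with an acetyl group joined to C3 through its carbonyl carbon; in the methyl member it is diazoethane, with a methyl group on C3. In both, the group sits directly on a reacting atom, one that picks up a new bond. Each product is a pyrazoline, a ring of five atoms: C3, N2, N4, C6 and C5.

The two barriers have one kind of zero: the separated molecules; every barrier below is an electronic energy at B3LYP-D3(BJ)/def2-SVP; one set of geometries, from the gas phase, serves both media; gaps of 1.0 kcal/mol or less are left uncalled. In the gas phase the calculation gives 17.6 kcal/mol for the acetyl member and 14.9 kcal/mol for the methyl member: the methyl member has the lower one, by 2.7 kcal/mol. For the acetyl member the barrier in a conductor-like polarizable continuum model of acetonitrile is 19.2 kcal/mol, for the methyl member it is 15.7 kcal/mol; the gap is 3.5 kcal/mol, and the lower barrier is the methyl member's. The change from the gas phase to the conductor-like model of acetonitrile moves the acetyl member's barrier by +1.6 kcal/mol and the methyl member's by +0.8 kcal/mol; the gap, the methyl member's barrier less the acetyl member's, goes from -2.7 kcal/mol to -3.5 kcal/mol: a move of 0.8 kcal/mol. For the 120 pairs counted in this class, which 137 reactions make up, the same change of medium moves a barrier by 0.8 kcal/mol in the median and a pair's gap by 0.5 kcal/mol, sizes without sign; eight of ten gaps move by 1.1 kcal/mol or less; counted over the 100 pairs whose gap is called in the gas phase: the same order in the conductor-like model of acetonitrile in 95, the other order in none, too close to call in 5; this pair is one of those counted. Where a further pair of the class comes in, the gap in the gas phase stands for the gap in the conductor-like model of acetonitrile, give or take 1.1 kcal/mol in eight cases of ten; against a gap's 0.5 kcal/mol, a barrier's own median move is 0.8 kcal/mol: more, but not twice as much; the 1.1 kcal/mol comes from the spread of the gaps' moves and holds nothing of the error of the continuum model. For this pair the gap's move is 0.8 kcal/mol: within the 1.1 kcal/mol of eight in ten; the pair's order holds: the methyl member has the lower barrier in the gas phase and in the conductor-like model of acetonitrile.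

How often such an estimate holds was counted on some computed cases of the class; for further cases it may hold less often.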